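`C[C:9]1=[N:8][CH2:3][CH2:1][O:5]1`

The bonds that change lie in a ring of six atoms, C1, H3, C3, N8, C9 and O5, of which all but H3 already make up the five-membered ring of the reactant `C[C:9]1=[N:8][CH2:3][CH2:1][O:5]1`. In that ring C1 is a methylene group bonded to O5 and to C3. C3 carries H3 and is bonded to N8, and C9 bears a methyl group between N8 and O5. The product `C[C:9](/[N:8]=[CH:3]\[CH3:1])=[O:5]` is an open chain. Set beside the reactant, it shows what is required: C1-O5 breaks, C3-H3 breaks, and C1-H3 forms, so that C1 becomes a methyl carbon. As drawn, N8-C3 rises to a double bond, C9-N8 drops to a single bond, and C9-O5 rises to a double bond. H3 changes its place between two carbon atoms that are bonded to each other.

Two questions are open. How long are the three forming and breaking bonds at the saddle point? And how far has the ring opening come beside the hydrogen shift?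

On geometry, the calculation gives lengths of 1.53 Å for C1-H3 and 1.24 Å for C3-H3 and 2.39 Å for C1-O5 at the transition state. For reference, the ring bond shows a C1-O5 distance of 1.46 Å in the reactant as the data set optimised it. The second question needs bond orders, and the charges are IAO charges and the bond orders are of Wiberg's kind, in the IAO basis, at B3LYP-D3(BJ)/def2-SVP on the data set's geometries. On the ring opening, C1-O5 stands at 76% of its change in bond order at the transition state, while for the hydrogen C3-H3 stands at 40% of its change in bond order and C1-H3 stands at 33% of its change in bond order. Set against the forming bond, C1-O5 is further along than C1-H3 at the transition state. How is the opened bond polarised at this point? The calculation puts a charge of -0.50 e on O5 at the transition state, next to a charge of -0.16 e on C1. As to where the saddle point stands between the two sides, on average the three forming and breaking bonds stand at 50% of their change in bond order, and the saddle point is central. The mode that marks the structure as a saddle point has a single imaginary frequency of 1108i cm-1.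

There remains the question of height. For the energies, what follows is electronic energy at B97-D3/def2-mSVP in the gas phase wherever nothing else is named, with each barrier counted from the reactant as the data set optimised it. The energies at B97-D3/def2-mSVP are those of the data set of Grambow, Pattanaik and Green; the set checked that the motion of the imaginary mode fits the bonds that change and reports no path followed down from the saddle point; bond orders, charges and any energy named at B3LYP-D3(BJ)/def2-SVP are ours, on the data set's geometries. The calculation gives a barrier of 61.2 kcal/mol in electronic energy at B97-D3/def2-mSVP in the gas phase (above the reactant as the data set optimised it). How do ring and open chain compare? The two sides are separated by a reaction energy of -2.3 kcal/mol in electronic energy at B97-D3/def2-mSVP in the gas phase (between the two sides as the data set optimised them). For the back reaction, in which the ring closes again, the calculation gives a reverse barrier of 63.5 kcal/mol in electronic energy at B97-D3/def2-mSVP in the gas phase (above the product as the data set optimised it).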